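In `C=[C:7](N)[CH:3](N)[NH:1][CH:9](N)O>>N[C-:9](O)/[NH+:1]=[CH:3]/N.C=[CH:7]N`, C7-H9 forms. C9-H9 breaks. C3-C7 breaks as well. The steps of its class are taken from two public data sets and computed anew: those in which the same pattern of bonds between the same elements forms, breaks and changes in order.

What sits at the reacting atoms? The reactant `C=[C:7](N)[CH:3](N)[NH:1][CH:9](N)O` is an open chain with no ring and no formal charge. C9 bears a hydroxyl group, an amino group, the hydrogen H9 and N1. N1 carries one hydrogen of its own and links C9 to C3. C3 bears a hydrogen, an amino group and C7. C7 bears an amino group and a methylene end, joined to it by a double bond.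

How many molecules come out of the step? C3-C7 is a bond of the chain itself, so its break cuts the chain in two. One piece of the chain holds C9, N1 and C3. The other holds C7 with its amino group and its methylene end.

Where does the hydrogen H9 go? The four atoms C9, N1, C3 and C7 stand in a row, with C9 at one end and C7 at the other. H9 starts on C9 and ends on C7, the atom at the cut. It therefore crosses from one piece of the chain to the other in the same step.

What is new in the products? In `C=[CH:7]N`, C7 bears the former H9 in the place of C3. In `N/[CH:3]=[NH+:1]/[C-:9](N)O`, N1 is drawn with a double bond to C3 and a positive formal charge, and C9, now without a hydrogen, is drawn with a negative formal charge.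

Both barriers are electronic energies in the gas phase, counted from the minimum at the reactant end of the path, on geometries from B3LYP-D3(BJ)/def2-SVP. Between B3LYP/def2-SVP and B3LYP-D3(BJ)/def2-SVP this step's barrier moves by -0.6 kcal/mol: from 63.2 kcal/mol to 62.6 kcal/mol. In its class, 48 steps computed alike, the same change comes to -0.2 kcal/mol in the median and to between -0.7 kcal/mol and +0.2 kcal/mol in eight of ten: this step lies inside that span. The class's median move, -0.2 kcal/mol, is small: what counts on a next step of this class computed alike is the allowance: the barrier at B3LYP/def2-SVP with the median added came within 0.5 kcal/mol of the barrier at B3LYP-D3(BJ)/def2-SVP in eight of ten or more of these steps. This step's own sum, 63.0 kcal/mol, misses its barrier at B3LYP-D3(BJ)/def2-SVP by 0.4 kcal/mol: within the allowance; without the median added the miss is 0.6 kcal/mol; this step is itself among the 48 steps counted. This step's barrier is better taken from ωB97M-V/def2-TZVP, which on the same geometries gives 74.1 kcal/mol.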